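`C[C:5](=[S:7])[O:4][c:8]1ccccc1Oc1ccccc1>>C[C:5]([S:7][c:8]1ccccc1Oc1ccccc1)=[O:4]`

`CN(C)C(=O)c1cccc[c:8]1[O:4][C:5](C)=[S:7]>>CN(C)C(=O)c1cccc[c:8]1[S:7][C:5](C)=[O:4]`

Taken from left to right as drawn, each of the two reactions is a 1,3 shift of an aryl group from oxygen to sulfur in O-aryl thiono compounds.

Both reactions share one core. On the left-hand side of each, a benzene ring carries the oxygen O4 on its ring carbon C8. O4 is also bonded to the carbon C5, and C5 bears a methyl group and a double bond to the sulfur S7. On the right-hand side of each stands an isomer of that molecule, with the same ring bonded to sulfur: C8 carries S7, S7 is bonded to C5, and C5 holds the methyl group and a carbonyl oxygen, O4.

Reading across, C8-S7 forms and C8-O4 breaks. O4-C5 rises to a double bond, and C5-S7 drops to a single bond.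

The one group that is changed is the substituent on the ring carbon next to C8. In the phenoxy member, this is a phenoxy group, attached through its ether oxygen. In the dimethylcarbamoyl member, it is a dimethylcarbamoyl group, attached through its carbonyl carbon. On both sides of both reactions, that group stands next to C8, one ring bond away from it, and on none of the atoms whose bonds change.

Either member's reaction energy is a difference between the reactant and the product, each at its lowest located minimum: right-hand side less left-hand side; the reaction energies compared come from the single level B3LYP-D3(BJ)/def2-SVP, for the gas phase; lower means further towards the negative; at 1.0 kcal/mol or less apart, two reaction energies are too close to call; neither kind of energy has structures of its own: structures and harmonic frequencies are those of B3LYP-D3(BJ)/def2-SVP; the zero-point-corrected energy of a molecule is its electronic energy together with what its harmonic vibrations hold at absolute zero.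

The reaction energies in electronic energy are -11.9 kcal/mol (the phenoxy member) and -10.3 kcal/mol (the dimethylcarbamoyl member); the phenoxy member's reaction energy is the lower of the two, by 1.6 kcal/mol.

The phenoxy member has a reaction energy of -12.6 kcal/mol in the zero-point-corrected energy, the dimethylcarbamoyl member one of -10.9 kcal/mol: the phenoxy member is lower in reaction energy by 1.7 kcal/mol.

Subtracting the phenoxy member's reaction energy from the dimethylcarbamoyl member's gives the energy of a formal exchange: the dimethylcarbamoyl member's reaction forwards, the phenoxy member's backwards.

The step from electronic energy to the zero-point-corrected energy changes the reaction energy of the phenoxy member by -0.7 kcal/mol and that of the dimethylcarbamoyl member by -0.6 kcal/mol; that takes the difference from +1.6 kcal/mol to +1.7 kcal/mol: a change of 0.1 kcal/mol.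

For this class the count runs over 160 pairs, which draw on 145 reactions: 0.1 kcal/mol is the median size of a difference's change, 0.6 kcal/mol that of a reaction energy's shift; in eight pairs out of ten the change is 0.1 kcal/mol or less; for the 60 pairs that can be ranked in electronic energy, the ranking in the zero-point-corrected energy is the same in 57, reversed in none and too close to call in 3; this pair was itself counted for the class.

In the case of one more pair from this class, the difference in electronic energy serves as the estimate in the zero-point-corrected energy, to within 0.1 kcal/mol eight times out of ten; in 57 of the 60 ranked pairs the lower member stays the same; single reaction energies are shifted at least twice as much, 0.6 kcal/mol against 0.1 kcal/mol in the median; what is measured is the change of the kind of energy, not the error of the harmonic treatment.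

This pair: a change of 0.1 kcal/mol in the difference, within the 0.1 kcal/mol that covers eight pairs in ten; in electronic energy as in the zero-point-corrected energy, the lower reaction energy belongs to the phenoxy member.

How often such an estimate holds was counted on some computed cases of the class; for further cases it may hold less often.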